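Start with the groups that the drawing puts on and next to the reacting atoms: `C[C:6]#[N+:3][N-:4]/[C:9](C)=[N:7]/c1cccc(F)c1>>C[c:6]1[n:3][n:4][c:9](C)[n:7]1-c1cccc(F)c1`. The step drawn here, read from left to right, is a ring closure of an N-imidoyl nitrile imine to a 4H-1,2,4-triazole. What do you see at one end of the open chain on the left? C6 carries a methyl group, and a triple bond joins it to N3. Now look along the chain: N3 bears the formal positive charge, and N4, its neighbour, bears the formal negative charge. A single bond joins N4 to C9, which carries another methyl group. What sits at the other end? N7 carries a fluorophenyl group, with the fluorine meta to the ring carbon attached to N7, and a double bond joins N7 to C9. On the right you have a five-membered ring of C6, N3, N4, C9 and N7, and it bears no formal charges. Which bond is new? C6-N7 forms, and this one bond closes the ring. Which bonds are gone? The drawing shows no pair of atoms coming apart, but you can still follow the multiple bonds if you write the ring with localised double bonds. In that form, C6-N3 drops to a double bond. C9-N7 drops to a single bond, and N4-C9 rises to a double bond. Both reaction energies are taken between the reactant and the product, each at its lowest located minimum, the reactant side's energy being taken off the product side's; the geometries, the harmonic frequencies and the energies all come from one level, B3LYP-D3(BJ)/def2-SVP in the gas phase; the class is one in which one molecule becomes another. This step's reaction energy: -50.5 kcal/mol in electronic energy, -48.2 kcal/mol with zero-point energy; the correction is +2.3 kcal/mol. Zero-point energy is what vibrations hold even at absolute zero; the number of molecules stays the same, so no free motion is traded for vibration: the correction comes from vibrations that have grown stiffer or softer. Across all classes, over 14,077 computed steps in which one molecule becomes another (none larger than 26 non-hydrogen atoms), the middle one of the corrections is 0.0 kcal/mol; four in five stay between -0.9 kcal/mol and +1.8 kcal/mol; for a step whose class is not counted, that gives: the electronic reaction energy as it stands, margin 1.8 kcal/mol. For the 33 steps counted in this class alone the correction has a median of +2.3 kcal/mol and spans +2.1 kcal/mol to +2.9 kcal/mol in four cases of five; the step told here stands inside that range. The class's rule gives a further step's reaction energy with zero-point energy as its electronic reaction energy plus 2.3 kcal/mol, give or take 0.6 kcal/mol, as far as that range reaches from the median; a margin here is on the correction alone, not on the reaction energy's own accuracy. Here the rule by the count of molecules leaves -50.5 kcal/mol as it stands, and the calculation gives -48.2 kcal/mol: a gap of 2.3 kcal/mol, outside that rule's margin of 1.8 kcal/mol. The class's rule on this step: -50.5 kcal/mol plus 2.3 kcal/mol gives -48.2 kcal/mol, which is the computed value to the tenth; the nearer estimate is the class's. On the same geometries the more reliable ωB97M-V/def2-TZVP gives this step an electronic reaction energy of -57.6 kcal/mol.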